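At the reactant end of the path stands the anion `CC(=O)OC[C:6](C)(C)[C:7](=[O:8])[N-:5][Br:1]`. Its carbon C6 carries two methyl groups, a methylene bearing the ester group, and C7. C7 carries O8 and N5, and N5 carries Br1 and the formal negative charge. Labelled on the reacting atoms, the whole change is `CC(=O)OC[C:6](C)(C)[C:7](=[O:8])[N-:5][Br:1]>>CC(=O)OC[C:6](C)(C)[N:5]=[C:7]=[O:8].[Br-:1]`. As drawn, from left to right, this step is a Hofmann rearrangement of an N-haloamide anion to an isocyanate and a halide ion.

Three bonds form or break as drawn. C6-N5 forms, C6-C7 breaks and N5-Br1 breaks, with the bromine leaving as bromide. C7 starts with three neighbours, C6, N5 and O8, and ends with two, N5 and O8. N5 starts with C7 and Br1 as neighbours and ends with C7 and C6, so C6 takes the place of Br1 there. C7-N5 rises to a double bond. The ester group and the two methyl groups stay as drawn, and the negative charge of the anion ends on the bromide.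

What the drawing leaves open is the height and place of the barrier, and the sequence of these bonds. Unless the sentence names something else, read every energy as electronic energy at B3LYP-D3(BJ)/ma-def2-SVP (with p functions on hydrogen) in a conductor-like polarizable continuum model of water and every barrier as measured from the minimum at the reactant end of the path; the geometries were optimised in that medium too. By bond order is meant the Wiberg bond order in the IAO basis, by charge the IAO charge.

The first thing to settle is the transition state. Where on the path does it stand? The transition state comes at 37% of the stretch of the path in which the bonds change. The climb to it comes to a 15.5 kcal/mol barrier in electronic energy above the minimum at the reactant end of the path at B3LYP-D3(BJ)/ma-def2-SVP (with p functions on hydrogen) in a conductor-like polarizable continuum model of water. Beside that barrier stands a 20.5 kcal/mol barrier in electronic energy above the minimum at the reactant end of the path at ωB97M-V/def2-TZVP//B3LYP-D3(BJ)/ma-def2-SVP (with p functions on hydrogen) in a conductor-like polarizable continuum model of water.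

How far have the three forming and breaking bonds come at that saddle point? At the transition state the three forming and breaking bonds stand, on average, at 44% of their change in bond order; under 40% counts as early and over 60% as late, so it is central; the per cent of the stretch measures something else, the place on the way.

Which of them stands furthest along there? At the transition state, N5-Br1 is further along than C6-C7, and at the transition state, C6-C7 is further along than C6-N5.

Do N5-Br1 and C6-N5 change together or one after the other? Along the path N5-Br1 changes before C6-N5. For these two bonds, N5-Br1 has made half of its change by 31% of the stretch of the path in which the bonds change, and C6-N5 has made half of its change by 62% of that stretch. The path runs in one stage.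

The atoms to look at next are C6, N5 and Br1. At 51% of the stretch of the path in which the bonds change, the electronic energy at B3LYP-D3(BJ)/ma-def2-SVP (with p functions on hydrogen) in a conductor-like polarizable continuum model of water is 10.6 kcal/mol above the minimum at the reactant end of the path, with C6-N5 at 2.10 Å (bond order 0.37), C6-C7 at 2.02 Å (0.27), N5-Br1 at 2.69 Å (0.10).

The bond to look at then is C6-C7. At 97% of that stretch the energy is -26.9 kcal/mol, with C6-N5 at 1.55 Å (bond order 0.83), C6-C7 at 2.20 Å (0.05), N5-Br1 at 3.18 Å (0.01). From the point at 97% of that stretch the energy has 21.3 kcal/mol yet to fall to the minimum at the product end of the path. Over the whole path the calculation gives a -48.2 kcal/mol reaction energy in electronic energy between the minima at the two ends of the path at B3LYP-D3(BJ)/ma-def2-SVP (with p functions on hydrogen) in a conductor-like polarizable continuum model of water.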